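The acetoxy member and the phenyl member, as drawn: `CO[C:5]([O:3][CH2:6][C:8](OC(C)=O)=[CH2:4])=[S:7]>>CO[C:5](=[O:3])[S:7][CH2:4][C:8](OC(C)=O)=[CH2:6]` and `CO[C:5]([O:3][CH2:6][C:8](c1ccccc1)=[CH2:4])=[S:7]>>CO[C:5](=[O:3])[S:7][CH2:4][C:8](c1ccccc1)=[CH2:6]`.

The two reactions drawn here belong to one class: read from left to right, each is a [3,3] rearrangement of an O-allylic thiono compound to the S-allylic thiolo compound, drawn as one step.

One change separates the two structures: C8 carries an acetoxy group in the acetoxy member and a phenyl group in the phenyl member, and the rest of the drawing is identical. Each reactant is built around C5, which has a methoxy group, a double bond to S7 and a single bond to O3. From O3 the chain runs to the methylene C6, then to C8, and C8 has a double bond to the terminal methylene C4. In both members S7-C4 forms and O3-C6 breaks. Along the same atoms, C5-O3 rises to a double bond, S7-C5 drops to a single bond, C6-C8 rises to a double bond and C8-C4 drops to a single bond. C8 itself neither gains nor loses a neighbour; it is bonded to both C4 and C6, the atoms at which the new bond forms and the old one breaks, so the changed group stands next to both. Each product has a carbonyl at C5, with S7 linking it to the methylene C4, and a terminal methylene at C6.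

The numbers compared are electronic energies at B3LYP-D3(BJ)/def2-SVP; the geometries come from the gas phase for both media; two barriers that lie 1.0 kcal/mol or less apart count as too close to call; either member's barrier starts from the reactant at its lowest located minimum.

In the gas phase, the acetoxy member has a barrier of 28.0 kcal/mol and the phenyl member one of 23.7 kcal/mol: the two lie 4.3 kcal/mol apart, and the phenyl member has the lower barrier.

The barriers in a conductor-like polarizable continuum model of acetonitrile are 27.5 kcal/mol for the acetoxy member and 23.1 kcal/mol for the phenyl member; the gap is 4.4 kcal/mol, and the lower barrier is the phenyl member's.

The change from the gas phase to the conductor-like model of acetonitrile moves the acetoxy member's barrier by -0.5 kcal/mol and the phenyl member's by -0.6 kcal/mol: the gap (the phenyl member's barrier less the acetoxy member's) goes from -4.3 kcal/mol to -4.4 kcal/mol and so moves by 0.1 kcal/mol.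

Over 143 counted pairs, made of 121 reactions of this class, the median size of a barrier's move is 1.6 kcal/mol, that of a gap's move 0.5 kcal/mol; 1.3 kcal/mol or less is the move of eight gaps in ten; of the 79 pairs whose gap is called in the gas phase, the order in the conductor-like model of acetonitrile is the same in 53, the reverse in none and too close to call in 26; this pair is one of those counted.

Turning to a further pair of the class, take the gap in the gas phase as the estimate of the gap in the conductor-like model of acetonitrile, usually to within 1.3 kcal/mol; a barrier by itself moves by 1.6 kcal/mol in the median, at least twice as far as a gap (0.5 kcal/mol); these numbers are on the change of medium alone, not on how true the continuum model is.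

This pair's gap moves by 0.1 kcal/mol, within the allowance of 1.3 kcal/mol; and the order stands: the lower barrier is the phenyl member's in the gas phase and in the conductor-like model of acetonitrile.

How often such an estimate holds was counted on some computed cases of the class; for further cases it may hold less often.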